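Start with the ring of atoms in which the bonds change: in `COC(=O)[C:2](C#N)=[N+:4]=[N-:9].O=C[CH:8]=[CH2:7]>>COC(=O)[C@:2]1(C#N)[N:4]=[N:9][C@H:8](C=O)[CH2:7]1` the reacting atoms form a ring of five atoms at the saddle point. Which atoms are they? On the left you have a diazo compound. Its carbon C2 carries a methyl ester group and a cyano group, and it is joined to the chain of N4 and N9, where N4 bears a formal positive charge and N9 a formal negative one. The other partner carries an aldehyde group on C8, and C8 is double-bonded to C7, a methylene end.

How do the two partners join? Read the product, and you find C2 bonded to C7 and N9 bonded to C8. So C2-C7 forms and N9-C8 forms. Look at the orientation: the terminal nitrogen N9 goes to the carbon with the aldehyde group, and C2 goes to the methylene end.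

What becomes of the old multiple bonds? C2-N4 drops to a single bond, and C7-C8 drops to a single bond. N4-N9 is drawn double on both sides of the arrow, and the formal charges on N4 and N9 are gone in the product as drawn.

Now walk around the product. The drawn molecule holds a five-membered ring, in the sequence C2, N4, N9, C8, C7 and back to C2. C2 now has four single bonds, C8 keeps its aldehyde group and its hydrogen, and C7 stands between them as a methylene group.

How high is the barrier to making this ring? No structure was relaxed in a solvent: each number there rests on single points at the gas-phase geometries and is set against the gas phase; energies are electronic, at B3LYP-D3(BJ)/def2-SVP, the barrier counted from the complex of the two partners; 0.5 kcal/mol or less counts as about the same. For this step the calculation finds a barrier of 19.1 kcal/mol in the gas phase. In the conductor-like model acetonitrile raises the barrier by 0.3 kcal/mol and toluene raises it by 0.2 kcal/mol: both count as about the same as in the gas phase. C2 and C8 are the two ring atoms drawn with a fixed configuration in the product. In SMD acetonitrile lowers the barrier by 0.8 kcal/mol and toluene lowers it by 0.5 kcal/mol: the second counts as about the same as in the gas phase. Between the conductor-like model and SMD the barrier differs most for acetonitrile: by 1.1 kcal/mol, SMD's being the lower. The ester and cyano groups stand on C2 on both sides of the arrow. Charges are IAO charges. The labelled atoms are C2, N4 and N9 of the diazo compound and C7 and C8 of the aldehyde, and at them C2-C7 and N9-C8 form, C2-N4 and C7-C8 drop to a single bond, and N4-N9 is drawn double on both sides. Signs aside, the labelled atoms bear 0.19 e less charge at the transition state than at the reactant end of the path. Take 100 steps computed alike whose labelled atoms bear over 0.10 e less charge, signs aside, at the transition state: acetonitrile in the conductor-like model lowers the barrier in 31 of them, leaves it about the same in 36 and raises it in 33; this step is among the 36 with about the same barrier; in SMD acetonitrile lowers this step's barrier.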